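`O=[C:5]1[O:7][C@H:6]2[CH:9]=[CH:8][C@:10]1(Cl)[C:3](C1CC1)=[CH:2]2`

Let's look at the board before we touch any energy. Chlorine sits on C10, which also carries the carbonyl carbon C5; the cyclopropyl group sits next door on C3, and C3 is double-bonded to C2. C6 carries one hydrogen and the ring oxygen O7, which closes the bridge back to C5, and a second double bond joins C8 and C9.

Written out, the step is `O=[C:5]1[O:7][C@H:6]2[CH:9]=[CH:8][C@:10]1(Cl)[C:3](C1CC1)=[CH:2]2>>O=[C:5]=[O:7].Cl[c:10]1[cH:8][cH:9][cH:6][cH:2][c:3]1C1CC1`.

As drawn, from left to right, this step is a retro-Diels-Alder loss of carbon dioxide from the bicyclic adduct of a 2-pyrone and an alkyne.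

Two bonds break, C10-C5 and C6-O7. C5 and O7 leave with the carbonyl oxygen as `O=C=O`, and the six ring carbons remain as the benzene ring of `Cl[c:10]1[cH:8][cH:9][cH:6][cH:2][c:3]1C1CC1`, with chlorine on C10 and the cyclopropyl group beside it on C3.

From the structures one would expect a strong driving force, with a benzene ring and a very stable small molecule on the product side. The forecaster thought the bridges of the reactant would add to that pull. For the climb, the forecaster pictured an allowed cycloreversion through a single transition state. The forecaster reasoned that the emerging benzene ring would ease the climb already at that point. The chlorine on C10 should weaken the breaking carbon-carbon bond, and the cyclopropyl group on C3 should help the emerging ring.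

How high is the saddle point, then? We fix our convention: energies are given in electronic energy at ωB97M-V/def2-TZVP//B3LYP-D3(BJ)/def2-SVP in the gas phase and a barrier is counted from the reactant at its lowest located minimum, unless something else is named. The calculation arrives at a 17.8 kcal/mol barrier in electronic energy above the reactant at its lowest located minimum at ωB97M-V/def2-TZVP//B3LYP-D3(BJ)/def2-SVP in the gas phase. As to the height of the climb, the blind forecast of 27.0 kcal/mol for the barrier in electronic energy above the reactant at its lowest located minimum at ωB97M-V/def2-TZVP//B3LYP-D3(BJ)/def2-SVP in the gas phase proved 9.2 kcal/mol too high.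

That figure is the bare electronic one, and we now walk through the other kinds of energy. Counting zero-point energy, we have a 16.2 kcal/mol barrier in electronic energy with zero-point energy above the reactant at its lowest located minimum at ωB97M-V/def2-TZVP//B3LYP-D3(BJ)/def2-SVP in the gas phase. By the enthalpy of activation we mean the enthalpy difference between the saddle point and the reactant. For enthalpy we write a 16.4 kcal/mol barrier in enthalpy above the reactant at its lowest located minimum at ωB97M-V/def2-TZVP//B3LYP-D3(BJ)/def2-SVP in the gas phase. Turning to free energy, we reach a 16.0 kcal/mol barrier in free energy (low modes after Grimme, 1 atm) above the reactant at its lowest located minimum at ωB97M-V/def2-TZVP//B3LYP-D3(BJ)/def2-SVP in the gas phase.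

We turn to the level of theory. Level after level on the same structures (the saddle point and the minima on both sides, from B3LYP-D3(BJ)/def2-SVP), the barrier in electronic energy above the reactant at its lowest located minimum in the gas phase reads 13.0 kcal/mol at B3LYP-D3(BJ)/def2-SVP, 13.0 kcal/mol at B3LYP/6-31G(d), 12.5 kcal/mol at B3LYP-D3(BJ)/6-31G(d), 15.4 kcal/mol at PBE0-D3(BJ)/def2-TZVP and 17.8 kcal/mol at ωB97M-V/def2-TZVP.

Solvent comes last. The barrier, counted from the reactant at its lowest located minimum, moves by 0.8 kcal/mol on the way from the gas phase into the SMD (solvation model based on density) continuum model of acetonitrile, at B3LYP-D3(BJ)/def2-SVP, in electronic energy: the two values count as about the same.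

Where does the step lead? The path ends in a -49.7 kcal/mol reaction energy in electronic energy between the minima at the two ends of the path at ωB97M-V/def2-TZVP//B3LYP-D3(BJ)/def2-SVP in the gas phase. The blind forecast of -52.0 kcal/mol for the reaction energy in electronic energy between the separate, relaxed molecules of the two sides at ωB97M-V/def2-TZVP//B3LYP-D3(BJ)/def2-SVP in the gas phase proved 5.6 kcal/mol too low.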